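First the bonds, in this step: `CNc1nc[c:6]([I:1])nc1C(=O)Nc1ccccn1.[Cu:2]<-1([N:5]2C(CCC2)=[O:3])<-[NH:4](CC[NH]1C)C>>[Cu:2]<-1([I:1])(<-[NH](CC[NH:4]1C)C)([N:5]1C(=[O:3])CCC1)[c:6]1cnc(c(C(Nc2ncccc2)=O)n1)NC` In the drawing Cu2-C6 and Cu2-I1 form while C6-I1 breaks. The step is the cleavage of an aryl-halogen bond at a neutral copper complex, an oxidative addition. The ligands of Cu2 at the start include dimethylethylenediamine and a deprotonated pyrrolidinone. A neural network potential named OrbMol v2 provided both geometries and energies. An arrow in the drawing is a bond whose two electrons come from the ligand. On Cu2 the diamine chelates through both its nitrogens, and N5 belongs to the ring amide; H4 sits on a diamine nitrogen and O3 on the carbonyl of that ring. C6 carries I1 on a diazine ring, which also holds a methylamino group and an amide arm ending in a pyridine. The two molecules lie together as a single complex at the start. The aryl halide is not yet bound to Cu2 at the start, and its approach is part of the climb. This is one step of the cycle, from a complex treated as formed. The complex was taken as a singlet throughout.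

The blind forecast had a note on the starting form, the drawing and the kind of step, and no number. It took the metal for a neutral, electron-rich copper centre, pushed up by the strong donation of N5, yet it counted the electrons the metal had to give up as costly and looked for a real barrier and a product above the start. It read the aryl iodide as strongly activated: C6 sat in an electron-poor diazine ring with a ring nitrogen beside it, the C6-I1 antibonding orbital lay low, and iodine made the weakest halide bond to break, which put the barrier under that of an ordinary aryl iodide. It gave some energy back for the contacts lost from the encounter minimum, possibly through H4 or the pyridyl amide. For the saddle it pictured a concerted step with Cu2 bridging C6 and I1, fairly late on an uphill path, with Cu2-C6 already near its final length and C6-I1 well stretched. It placed the product modestly uphill, with the strong aryl bond and the electron-withdrawing ring helping while the gas phase gave no aid to charge separation.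

Now the calculation. OrbMol v2 approximates ωB97M-V/def2-TZVPD. Geometry comes first, read along the path. C6-I1 goes from 2.09 Å in the first minimum to 2.41 Å at the saddle point and to 3.15 Å in the second minimum. The guess for C6-I1 in the transition structure, 2.42 Å, proved 0.01 Å too long. Cu2-C6 runs from 2.04 Å in the transition state to 1.90 Å in the second minimum. The guess for Cu2-C6 in the transition structure, 2.00 Å, was 0.04 Å too short. Cu2-I1 passes from 2.56 Å at the saddle point to 2.52 Å in the second minimum. The angle C6-Cu2-I1 runs from 62° in the transition structure to 89° in the second minimum. The angle N5-Cu2-C6 is 96° at the transition state and 82° in the second minimum. Cu2-N5 moves from 1.99 Å at the saddle to 1.92 Å in the second minimum. In the first minimum the contact H4···O3 is 2.1 Å, at the saddle point 1.9 Å, in the second minimum 1.9 Å.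

Energies next. The measure is gas-phase electronic energy, from the first minimum; a small network taught on like steps at ωB97M-V/def2-TZVPD adjusted the electronic energies and left the geometries unchanged. The path takes a climb of 11.3 kcal/mol to the saddle point. The barrier is counted from a single conformer and arrangement of the partners, and a lower one is not ruled out. The guess for the barrier, 21.0 kcal/mol, proved 9.7 kcal/mol too high. The step ends 3.9 kcal/mol above its start. The forecast of 6.0 kcal/mol for the end minus the start was 2.1 kcal/mol too high. That leaves a barrier of 7.4 kcal/mol for the way back. The electronic energies hold no zero-point energy.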